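The bonds to make and break come straight off the drawing, atom label by atom label: `CC(=O)[N-:7][N+:9](C)=[CH2:8].FC(F)(F)[C:3]#[CH:4]>>CC(=O)[N:7]1[N:9](C)[CH2:8][C:3](C(F)(F)F)=[CH:4]1`. The step drawn here, read from left to right, is a 1,3-dipolar cycloaddition of an azomethine imine to an alkyne. C8-C3 and N7-C4 are the two bonds that form. On the left stands the azomethine imine. N7 carries the negative charge and an acetyl group. N9 carries the positive charge and a methyl group, and it is double-bonded to C8, a methylene end with two hydrogens. The partner is a terminal alkyne: C3 bears a trifluoromethyl group, and C4 bears one hydrogen. The methylene end C8 joins C3, the carbon with the trifluoromethyl group, and N7 joins C4, the carbon with the hydrogen. C8-N9 drops to a single bond. C3-C4, drawn triple on the left, is drawn double on the right. The product is a five-membered ring of N7, N9, C8, C3 and C4, with its two nitrogens side by side and no formal charges left on them. Every barrier here is an electronic energy at B3LYP-D3(BJ)/def2-SVP; each barrier stands above the separated molecules; every structure stays as optimised in the gas phase; a solvent model changes the energy alone. In the gas phase this step's barrier is 2.0 kcal/mol; in a conductor-like polarizable continuum model of toluene it is 3.3 kcal/mol, and the shift is +1.3 kcal/mol. Across the 187 steps counted in this class, the shift of the barrier has +1.7 kcal/mol as its median and +1.0 kcal/mol to +3.0 kcal/mol as the span of eight in ten; this step belongs to those counted and lies within that span. If a further step of this class is in question, the barrier in the conductor-like model of toluene is estimated as the one in the gas phase plus 1.7 kcal/mol; that estimate has a margin of 1.3 kcal/mol, the span's greatest distance from the median; the margin speaks of the shift alone and leaves open whether the continuum model is right; at 1.3 kcal/mol the margin is over half of the median's 1.7 kcal/mol: the rule says which way the barrier shifts rather than how far. For the step at hand, 2.0 kcal/mol plus 1.7 kcal/mol gives 3.7 kcal/mol; in the conductor-like model of toluene the calculation finds 3.3 kcal/mol, and that leaves 0.4 kcal/mol, inside the margin; the barrier in the gas phase, left as it is, lies 1.3 kcal/mol from the value computed in the conductor-like model of toluene.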